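`C[CH2:3][C@@H:9](CCC#N)[N+:7](C)(C)[O-:6]`

One bond has to be made, H3-O6, and two have to be broken, H3-C3 and C9-N7, in the reaction `C[CH2:3][C@@H:9](CCC#N)[N+:7](C)(C)[O-:6]>>C/[CH:3]=[CH:9]/CCC#N.C[N:7](C)[OH:6]`. As drawn, from left to right, this step is a Cope elimination. The reactant is a single molecule, a tertiary amine oxide. N7 bears a formal positive charge and carries two methyl groups, O6 and C9, while O6 bears a formal negative charge. C9 is a stereocentre: besides N7 and C3, it carries one hydrogen and a two-carbon chain that ends in the cyano group. C3 is a methylene carbon that carries H3, a second hydrogen and a methyl group. The atoms H3, C3, C9, N7 and O6 stand in one unbroken chain, with H3 and O6 at its ends. Two molecules are drawn as products. In the alkene `C/[CH:3]=[CH:9]/CCC#N`, C3-C9 rises to a double bond, drawn trans, and C3 and C9 each bear one hydrogen. In the hydroxylamine `C[N:7](C)[OH:6]`, N7 is neutral and O6 carries the former H3 as a hydroxyl group. In this class one molecule passes through the saddle point; level, geometries and harmonic frequencies: B3LYP-D3(BJ)/def2-SVP, gas phase; both barriers count from the reactant at its lowest located minimum. To the electronic barrier is added the change in zero-point energy, the energy that a molecule's vibrations keep even at absolute zero. This step's correction, -4.3 kcal/mol, is the barrier with zero-point energy, 13.8 kcal/mol, less the electronic barrier, 18.1 kcal/mol. 86 of this class's steps give a median correction of -4.3 kcal/mol; their middle four fifths span -4.8 kcal/mol to -3.6 kcal/mol; the step told here lies inside that range. A margin of 0.7 kcal/mol around the electronic barrier less 4.3 kcal/mol took in at least four in five of these steps: keep it for a further step. Applied here the rule yields 13.8 kcal/mol, the calculation 13.8 kcal/mol; that leaves 0.0 kcal/mol, which is inside the margin. B3LYP-D3(BJ)/def2-SVP puts this step's electronic barrier too low: on the same geometries ωB97M-V/def2-TZVP gives 28.1 kcal/mol.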